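The reactant `[CH2:8]=[CH:5]/[CH:7]=[CH:9]\[CH2:3]c1ccccc1Cl` carries an ortho-chlorophenyl ring on C3, a carbon that also bears two hydrogens, one of them H3, and that is joined to the chain through C9. From C9 the chain continues through a double bond to C7, through a single bond to C5 and through a second double bond to the terminal methylene carbon C8. The double bond between C9 and C7 is drawn cis, with C3 and C5 on the same side. The chlorine stands on the ring carbon next to the one bonded to C3, and C9, C7, C5 and C8 bear only hydrogens besides the chain.

Both paths make the same bond changes. The H3-C3 bond breaks and a new H3-C8 bond forms. C3-C9 and C7-C5 each rise to a double bond, while C9-C7 and C5-C8 each drop to a single bond. What separates the paths is the geometry of the product. The EZ-alkenes path ends at `[CH3:8]/[CH:5]=[CH:7]\[CH:9]=[CH:3]\c1ccccc1Cl`, and the ZZ-alkenes path ends at `[CH3:8]/[CH:5]=[CH:7]\[CH:9]=[CH:3]/c1ccccc1Cl`. On the EZ-alkenes path the ring and C7 stand trans across C3-C9, and on the ZZ-alkenes path they stand cis. Both products are cis across C7-C5, with the new methyl group C8 on the same side as C9.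

The forecaster pictured a cyclic transition state with H3 bridging C3 and C8. The forecaster reasoned that both paths would use one skeleton and would differ only in how the ring on C3 is oriented. On the EZ-alkenes path the ring would sit outside the cyclic arrangement, away from C7. On the ZZ-alkenes path it would have to sit inside, close to C7, H3 and C8. The forecaster expected that a broad, flat ring with an ortho chlorine would have too little room in that pocket. Such a ring should twist out of conjugation with the developing double bond and should still press against the hydrogens on C7 and C8. The forecaster judged that this inward placing would cost both conjugation and contact energy. The forecaster expected that the EZ-alkenes path would have the lower barrier, and it guessed a definite size for the penalty on the inward ring.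

Unless something else is named, an energy here is an electronic energy at ωB97M-V/def2-TZVP on geometries from B3LYP-D3(BJ)/def2-SVP in the gas phase, and a barrier is counted from the reactant at its lowest located minimum. The blind forecast that the EZ-alkenes path would have the lower barrier holds: the barrier in electronic energy above the reactant at its lowest located minimum at ωB97M-V/def2-TZVP//B3LYP-D3(BJ)/def2-SVP in the gas phase on the ZZ-alkenes path, 37.7 kcal/mol, is higher than that on the EZ-alkenes path, 35.9 kcal/mol. As to the size of the separation, the blind forecast of 4.0 kcal/mol for the gap by which the EZ-alkenes path would lie below the other, both barriers taken in electronic energy above the reactant at its lowest located minimum at ωB97M-V/def2-TZVP//B3LYP-D3(BJ)/def2-SVP in the gas phase, came out 2.2 kcal/mol too large.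

The two transition states can now be taken in turn. By bond order is meant the Wiberg bond order in the IAO basis, by charge the IAO charge, at B3LYP-D3(BJ)/def2-SVP. H3 stands between C3 and C8 on each path, and the question is what share of its change each of its two bonds has made. At the EZ-alkenes transition state, H3-C3 and H3-C8 are about equally far along. For the other path, at the ZZ-alkenes transition state, H3-C3 and H3-C8 are about equally far along. Placed along the way from reactant to product, the transition state is central in both paths. The two products can also be compared: the reaction energy in electronic energy between the separate, relaxed molecules of the two sides at ωB97M-V/def2-TZVP//B3LYP-D3(BJ)/def2-SVP in the gas phase on the ZZ-alkenes path, -2.0 kcal/mol, is higher than that on the EZ-alkenes path, -3.5 kcal/mol.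

The EZ-alkenes path is favoured over the ZZ-alkenes path, of the paths computed: the barrier in electronic energy above the reactant at its lowest located minimum at ωB97M-V/def2-TZVP//B3LYP-D3(BJ)/def2-SVP in the gas phase of the EZ-alkenes path lies 1.8 kcal/mol below that of the ZZ-alkenes path. Inside the transition states, the comparison covers H3 and the two carbons that exchange it. The two paths are about the same in the share of its change in bond order that H3-C8 has made, the share of its change in bond order that H3-C3 has made, the charge on H3, the charge on C3 and the charge on C8, all at the transition state. The method behind the geometries supplies its own pair of barriers: the barrier in electronic energy above the reactant at its lowest located minimum at B3LYP-D3(BJ)/def2-SVP in the gas phase on the ZZ-alkenes path, 33.6 kcal/mol, is higher than that on the EZ-alkenes path, 31.5 kcal/mol.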